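Read from `C[C@H:7]1[CH:3]=[C:8](c2ccccc2F)[O:4]1>>C/[CH:7]=[CH:3]/[C:8](c1ccccc1F)=[O:4]`, the bond to be broken is O4-C7, and the double bonds to be made are C3-C7 and O4-C8. The step drawn here, read from left to right, is a four-electron ring opening of a 2H-oxete.

What is the molecule on the left? The reactant, `C[C@H:7]1[CH:3]=[C:8](c2ccccc2F)[O:4]1`, is a four-membered ring of one oxygen and three carbons, with one double bond inside the ring. That double bond joins C3 and C8, and O4 links C8 to C7.

What sits at these atoms? C7 carries a methyl group and one hydrogen and is a stereocentre as drawn, C3 carries one hydrogen, and C8 carries a phenyl ring whose fluorine stands ortho to C8.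

What is the molecule on the right? The product, `C/[CH:7]=[CH:3]/[C:8](=[O:4])c1ccccc1F`, is an open-chain aryl ketone, an enone with four carbons in its chain. C8 is the carbonyl carbon, with O4 as its oxygen, and C8-C3 drops to a single bond. The C3-C7 double bond is drawn trans, with the methyl group on C7 and the carbonyl carbon on C3 on opposite sides, and C7 is a stereocentre no more.

Reaction energies are differences between the reactant and the product, each at its lowest located minimum; one set of geometries, optimised at B3LYP-D3(BJ)/def2-SVP, serves both levels; electronic energies in the gas phase are used throughout. The reaction energy of this step is -25.1 kcal/mol at B3LYP-D3(BJ)/def2-SVP, -21.1 kcal/mol at ωB97M-V/def2-TZVP; that is a shift of +4.0 kcal/mol. For this class (319 counted steps), the same change of level shifts the reaction energy by +4.3 kcal/mol in the median, by +2.6 kcal/mol to +5.8 kcal/mol in eight of ten; this step is among those counted and lies inside that span. Given a further step of the class, its reaction energy at B3LYP-D3(BJ)/def2-SVP plus 4.3 kcal/mol stands for the one at ωB97M-V/def2-TZVP, give or take 1.7 kcal/mol, as far as that span reaches from the median; it is the shift's spread that the margin measures: how near either level comes to the true value is another matter. This step by the rule: -25.1 kcal/mol plus 4.3 kcal/mol comes to -20.8 kcal/mol; at ωB97M-V/def2-TZVP the calculation gives -21.1 kcal/mol, a gap of 0.3 kcal/mol, inside the margin.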